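The forecaster thought first of a methoxy-bearing diene meeting an aldehyde on a cyano-substituted ring. The step as drawn is `CO[C:4]([CH:3]=[CH2:6])=[CH2:9].N#Cc1cccc([CH:7]=[O:1])c1>>CO[C:4]1=[CH:3][CH2:6][C@H:7](c2cccc(C#N)c2)[O:1][CH2:9]1`. As drawn, from left to right, this step is a hetero-Diels-Alder reaction of a diene with a heterodienophile. Partner A is `[CH2:6]=[CH:3][C:4](=[CH2:9])OC`, which bears C3, C4, C6 and C9, and partner B is `N#Cc1cccc([CH:7]=[O:1])c1`, which bears O1 and C7.

The drawing settles the connections. C4 carries the methoxy group and stands between C3 and C9. C3 is doubly bonded to C6 and C4 is doubly bonded to C9, so the four carbons form a chain of two double bonds joined through the single bond C3-C4. In the other molecule, C7 carries one hydrogen and the cyano-substituted ring and is doubly bonded to O1, and the cyano group stands meta to the aldehyde carbon. Two bonds form, C6-C7 and C9-O1. They close a six-membered ring of C3, C4, C6, C7, O1 and C9. In the product C3-C4 rises to a double bond, while C6-C3, C4-C9 and C7-O1 each drop to a single bond. The methoxy group stays on C4, and the aryl group stays on C7, which is a stereocentre in the product.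

The forecaster reasoned that the methoxy group on C4 would raise the highest occupied orbital of the diene and gather nucleophilic character on C9. It reasoned that the cyano group would make C7 a better electrophile. The forecaster judged that these electronic preferences would be mismatched with the pairing of C9 with O1 and of C6 with C7. That mismatch should raise the barrier for a moderately activated aldehyde. The forecaster assumed that carbon-carbon bond formation at the carbonyl carbon would lead. C6-C7 should then be the shorter forming bond, and C9-O1 should lag. The mismatch should also make the transition state less asynchronous than the matched pairing would, and the forecaster expected a central transition state.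

The calculation locates the saddle point on the exo path, where the reacting atoms form a ring of six atoms. How far apart stand the closing atoms there? The carbon-carbon contact comes out with a C6-C7 distance of 2.07 Å at the transition state. The forecast of 2.10 Å for C6-C7 turned out 0.03 Å too long, which counts as a hit. The contact at oxygen shows a C9-O1 distance of 1.95 Å. The forecast of 2.22 Å for C9-O1 turned out 0.27 Å too long. The guess that C6-C7 would be the shorter forming bond did not hold. Further along the path come a C6-C7 distance of 1.54 Å at the product end of the path and a C9-O1 distance of 1.41 Å.

Distances alone leave open how much bonding each contact already carries. By bond order is meant the Wiberg bond order in the IAO basis, by charge the IAO charge, at B3LYP-D3(BJ)/def2-SVP. The saddle point has C6-C7 with a bond order of 0.47 at the transition state and C9-O1 with a bond order of 0.42. Within the chain of four carbons it has C3-C4 with a bond order of 1.38, C6-C3 with a bond order of 1.41 and C4-C9 with a bond order of 1.35. The carbonyl unit has C7-O1 with a bond order of 1.38. Measured against the two ends of the path, C6-C7 stands at 48% of its change in bond order, and C9-O1 stands at 43% of its change in bond order. On average the two forming bonds stand at 46% of their change in bond order. As for the position of the saddle point on the path, the blind forecast that the transition state would be central holds: this is a central transition state. At the transition state, C6-C7 and C9-O1 are about equally far along. The path runs in one stage, and along the path C6-C7 and C9-O1 change together.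

Electrons also move between the molecules on the way to this point. Partner A has given up 0.27 e of charge at the transition state, and partner B has taken up 0.27 e of charge at the transition state.

The next question concerns what the saddle-point geometry costs in energy. Unless something else is named, barriers are counted from the separated molecules and given in electronic energy, in the gas phase, at ωB97M-V/def2-TZVP//B3LYP-D3(BJ)/def2-SVP. Each partner must be deformed from its relaxed shape, and the electronic distortion energy of partner A at B3LYP-D3(BJ)/def2-SVP in the gas phase, 29.2 kcal/mol, is larger than that of partner B, 14.2 kcal/mol. The same geometry carries an electronic interaction energy of -18.5 kcal/mol between the two distorted partners at the transition state at B3LYP-D3(BJ)/def2-SVP in the gas phase.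

The frontier orbitals of the separate partners come next. Partner A brings the HOMO of partner A at -6.1 eV at B3LYP-D3(BJ)/def2-SVP and the LUMO of partner A at -0.8 eV at B3LYP-D3(BJ)/def2-SVP. Partner B brings the HOMO of partner B at -7.6 eV at B3LYP-D3(BJ)/def2-SVP and the LUMO of partner B at -2.6 eV at B3LYP-D3(BJ)/def2-SVP. Between the two molecules, the gap from the HOMO of partner A to the LUMO of partner B at B3LYP-D3(BJ)/def2-SVP, 3.5 eV, is smaller than the gap from the HOMO of partner B to the LUMO of partner A at B3LYP-D3(BJ)/def2-SVP, 6.9 eV.

Over the whole step, from the open chain and the aldehyde to the six-membered ring, the calculation gives a reaction energy of -25.3 kcal/mol at ωB97M-V/def2-TZVP//B3LYP-D3(BJ)/def2-SVP in the gas phase, in electronic energy, between the separate, relaxed molecules of the two sides.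

Continuum treatments of the surroundings enter next. At B3LYP-D3(BJ)/def2-SVP, in electronic energy, the SMD (solvation model based on density) continuum model of toluene in place of the gas phase moves the barrier, counted from the separated molecules, by 0.4 kcal/mol: the two values count as about the same. At B3LYP-D3(BJ)/def2-SVP, in electronic energy, the SMD (solvation model based on density) continuum model of acetonitrile in place of the gas phase moves the barrier, counted from the separated molecules, by 0.5 kcal/mol: the two values count as about the same.

How high, then, is the barrier itself? One set of structures, the saddle point and the minima on both sides as optimised at B3LYP-D3(BJ)/def2-SVP, gives a barrier in electronic energy above the separated molecules in the gas phase of 24.8 kcal/mol at B3LYP-D3(BJ)/def2-SVP, 24.5 kcal/mol at PBE0-D3(BJ)/def2-TZVP, 30.2 kcal/mol at ωB97X-D/6-311+G(d,p), 31.3 kcal/mol at ωB97X-D/def2-TZVP and 30.7 kcal/mol at ωB97M-V/def2-TZVP. The blind forecast of 23.0 kcal/mol for the barrier in electronic energy above the separated molecules at ωB97M-V/def2-TZVP//B3LYP-D3(BJ)/def2-SVP in the gas phase turned out 7.7 kcal/mol too low.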